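Every bond that holds at the start holds at the end. The atoms keep their partners, and one drawing serves both sides. `c1cccc(c1)-n1c2[c:1](c(n1)[CH3:7])[c:2](-[c:8]1[cH:10]ccc[c:5]1[CH3:3])[c:4](C#[N:6])c(n2)-c1ccc(cc1)CC` I find the moving part at once: the bond C2-C8. The step is the passage of two joined aromatic rings through a common plane. On one side I see a pyridine ring fused to a pyrazole ring. On the other I see a benzene ring with a methyl group. A phenyl ring sits on a pyrazole nitrogen, and an ethylphenyl ring sits on the pyridine ring beside C4. I set both aside. I read the neighbours of the axis next. Of the four atoms beside the axis, C5 bears a methyl group, C10 bears a hydrogen, C1 belongs to a fused ring and C4 bears a cyano group. Going through the plane brings C1 past C10 and C4 past C5. I note where my numbers come from before I use them. The source of both geometries and energies is OrbMol v2, which is a neural network potential.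

The forecaster read the axis as carrying three ortho-type substituents and pictured the two rings sitting almost at right angles, since any gain from conjugation looked trivial beside the clash on both flanks. The uneven flanks and the slim cyano group were taken to hold the twist a little short of a full right angle. This passage looked like the easier of the two routes, because the linear cyano group can bend away at modest cost as the tolyl methyl slides by, while only a hydrogen meets the fused side. The forecaster pictured the central bond stretching and the pyridine substituents splaying at the saddle point. The five-membered ring, by opening its exocyclic angle, seemed to hold the pyrazole methyl further off than a six-membered ring would, which made the hydrogen contact real but not severe. The contact of methyl with cyano was judged the main cost, with the contact of hydrogen with methyl adding to it. Overall the forecaster saw a hindered but not locked biaryl and committed to a barrier on that scale.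

Now I read the calculation. I want the energies first, then the shape. Gas-phase electronic energy is meant, counted from the starting minimum, unless noted. I get a 30.9 kcal/mol barrier in electronic energy for this passage. The barrier rests on one starting conformer. The guess for the barrier in electronic energy, 20.0 kcal/mol, ended up 10.9 kcal/mol too low. I stop on that gap and let it sit. Adding the thermal terms, I arrive at 33.3 kcal/mol as the free energy of activation at 298 K (low modes treated after Grimme). I stay with the two ends for a moment. The end minus the start comes to 0.1 kcal/mol in electronic energy, and the two count as level. In free energy at 298 K the end lies at 0.1 kcal/mol against the start. I note where the numbers trace back to. The potential approximates ωB97M-V/def2-TZVPD. Now the geometry. The twist of one ring against the other reads 8° in the transition structure, against about 80° at the start and about 75° at the end. For the twist at the start the forecast was 78°, about 2° too narrow. I check the sense of the passage too. At the saddle point the dihedral angle C1-C2-C8-C5 comes to 178°. Then I walk round the two edges. On the edge where C1 faces C10, the closest contact at the transition state is H7···H10 at 2.08 Å. Where C4 passes C5, N6···H3 closes to 2.40 Å at the saddle. Last, I look at the frame. At the transition state C2-C8 comes to 1.50 Å; it is 1.49 Å at the start and 1.49 Å at the end. The angle C2-C8-C10 runs from 119° at the start to 115° at the saddle and to 119° at the end. One route stays open in my notes. The passage with C1 facing C5 was not computed.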